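What do the two sides of this step look like, atom by atom?

Read the groups straight off the drawing of the whole step: `C[c:1]1[n:5][n:4][cH:10][n:11][n:7]1.C[Si](C)(C)C[C:2]#[CH:8]>>C[Si](C)(C)C[C:2]1=[CH:8][C@@H:10]2[N:4]=[N:5][C@@:1]1(C)[N:7]=[N:11]2`.

As drawn, from left to right, this step is a Diels-Alder reaction of an azine with an alkyne.

The left side holds two molecules. The azine `C[c:1]1[n:5][n:4][cH:10][n:11][n:7]1` is a six-membered ring of two carbons and four nitrogens. C1 bears a methyl group and C10 bears a hydrogen, and these two carbons are linked through N5 and N4 on one path and through N7 and N11 on the other. The alkyne `[CH:8]#[C:2]C[Si](C)(C)C` has a hydrogen on its end carbon, C8. Its other triple-bond carbon, C2, bears a methylene group that carries the trimethylsilyl group. The right side holds one molecule, the bicyclic `C[Si](C)(C)C[C:2]1=[CH:8][C@H:10]2[N:11]=[N:7][C@:1]1(C)[N:5]=[N:4]2`, in which C1 and C10 are bridged by three pairs of atoms: C2 and C8, N5 and N4, N7 and N11. Two bonds are new: C1-C2 forms between the carbon with the methyl group and the carbon with the methylene group, and C10-C8 forms between the two carbons that bear hydrogen. C2-C8, a triple bond on the left, is a double bond on the right. N5-N4 rises to a double bond, and N7-N11 rises to a double bond. C1-N5, C1-N7, N4-C10 and N11-C10 each drop to a single bond.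

Both levels are run on one set of geometries, from B3LYP-D3(BJ)/def2-SVP; the comparison is of electronic energies in the gas phase; each reaction energy is taken between the separate, relaxed molecules of the two sides. For this step the calculation gives a reaction energy of -35.7 kcal/mol at M06-2X/def2-TZVP and of -38.8 kcal/mol at ωB97M-V/def2-TZVP: the reaction energy shifts by -3.1 kcal/mol. In this class, with 182 steps counted, the median shift is -3.1 kcal/mol, with eight of ten between -4.0 kcal/mol and -2.2 kcal/mol; among those counted, this step lies inside that span. For a further step in this class, take 3.1 kcal/mol off its reaction energy at M06-2X/def2-TZVP to estimate the one at ωB97M-V/def2-TZVP, give or take 0.9 kcal/mol, as far as that span reaches from the median; it is the shift's spread that the margin measures: how near either level comes to the true value is another matter. Worked on this step, -35.7 kcal/mol less 3.1 kcal/mol makes -38.8 kcal/mol: the value at ωB97M-V/def2-TZVP, to the tenth; the rule aside, 3.1 kcal/mol separates the value at M06-2X/def2-TZVP from the value at ωB97M-V/def2-TZVP.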